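Which bonds change in `C[C@@H:9]1[CH:8]=[C:5](c2ccc(Cl)cc2)[CH2:3][C:7](=O)[O:2]1>>C/[CH:9]=[CH:8]\[C:5](c1ccc(Cl)cc1)=[CH2:3].O=[C:7]=[O:2]`, and how high is the barrier of that step?

Two bonds have to break, C3-C7 and C9-O2, and no bond has to be made between atoms that are unbonded as drawn; the other changes are changes of bond order. The step drawn here, read from left to right, is a retro-hetero-Diels-Alder loss of carbon dioxide from a 3,6-dihydro-2-pyranone to a diene.

Take the starting molecule atom by atom. It holds a six-membered ring of C9, C8, C5, C3, C7 and O2. C7 is the carbonyl carbon: it carries a doubly bonded oxygen outside the ring and has single bonds to O2 and C3. C3 is a methylene carbon between C7 and C5. C5 carries the para-chlorophenyl group and has a double bond to C8, which bears one hydrogen. C9 is the stereocentre of the ring: it carries the methyl group and one hydrogen, and it links C8 to O2.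

Breaking C3-C7 and C9-O2 cuts the ring into two molecules. One piece of the ring holds C7, O2 and the outer oxygen: O2-C7 rises to a double bond, and this fragment is carbon dioxide. The other holds the carbons C3, C5, C8 and C9. In it, C3-C5 rises to a double bond, C8-C9 rises to a double bond, and C5-C8 drops to a single bond. The new molecule is an open-chain diene with a terminal methylene at C3, and the methyl group on C9 and C5 are drawn cis across C8-C9. C9 is no longer a stereocentre.

In this class one molecule passes through the saddle point; level, geometries and harmonic frequencies: B3LYP-D3(BJ)/def2-SVP, gas phase; both barriers count from the reactant at its lowest located minimum. Added here is the change in zero-point energy, the energy that a molecule's vibrations keep even at absolute zero. A correction of -2.6 kcal/mol leads from 42.2 kcal/mol in electronic energy to 39.6 kcal/mol with zero-point energy. 491 reactions counted for the class: a median correction of -2.5 kcal/mol, four in five between -2.8 kcal/mol and -2.1 kcal/mol. Taking 2.5 kcal/mol off the electronic barrier of each of these reactions gave the one with zero-point energy to within 0.4 kcal/mol in at least four cases in five: the margin to keep. 42.2 kcal/mol less 2.5 kcal/mol leaves 39.7 kcal/mol; computed: 39.6 kcal/mol; the gap, 0.1 kcal/mol, lies inside the margin.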